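`C[Si](C)(C)O/[CH:1]=[CH:4]/[O:6][CH2:2][C:9]#[CH:8]>>C[Si](C)(C)O[C@H:1]([CH:8]=[C:9]=[CH2:2])[CH:4]=[O:6]`

`CCOC(=O)/[CH:1]=[CH:4]/[O:6][CH2:2][C:9]#[CH:8]>>CCOC(=O)[C@H:1]([CH:8]=[C:9]=[CH2:2])[CH:4]=[O:6]`

As drawn, from left to right, either reaction is a propargyl Claisen-type [3,3]-sigmatropic rearrangement to an allene.

Both reactions share one reacting chain. In the trimethylsiloxy member and in the ethoxycarbonyl member alike, the reactant is a propargyl vinyl ether: C1 and C4 are joined by a double bond, C4 carries O6, O6 carries the methylene carbon C2, and C2 is attached to the alkyne carbon C9, whose triple bond runs to the terminal carbon C8. In each reaction C1-C8 forms and O6-C2 breaks. In the same step C1-C4 drops to a single bond, C4-O6 rises to a double bond, C2-C9 rises to a double bond, and the triple bond C9-C8 becomes a double bond. At the transition state C1, C4, O6, C2, C9 and C8 form a ring of six atoms. The one group that is changed stands on C1, an atom that gains a bond. The trimethylsiloxy member has it joined to C1 through its oxygen, the ethoxycarbonyl member through its carbonyl carbon. Each product is an aldehyde, with C4 and O6 as its carbonyl. Its C1 is a stereocentre bearing the changed group, a hydrogen, C4 and the allene chain of C8, C9 and C2, which ends in a methylene.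

Both members' barriers are counted from the reactant at its lowest located minimum; which barrier is the lower is said only for gaps over 1.0 kcal/mol; electronic energy and the level B3LYP-D3(BJ)/def2-SVP apply to every barrier here; both media use one set of geometries, optimised in the gas phase.

The trimethylsiloxy member comes to a barrier of 22.6 kcal/mol in the gas phase, the ethoxycarbonyl member to one of 30.2 kcal/mol, a gap of 7.6 kcal/mol with the trimethylsiloxy member as the lower.

In a conductor-like polarizable continuum model of acetonitrile the barrier is 23.0 kcal/mol for the trimethylsiloxy member and 30.6 kcal/mol for the ethoxycarbonyl member: the trimethylsiloxy member has the lower barrier, by 7.6 kcal/mol.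

The trimethylsiloxy member's barrier moves by +0.4 kcal/mol from the gas phase to the conductor-like model of acetonitrile, the ethoxycarbonyl member's by +0.4 kcal/mol: taken as the ethoxycarbonyl member's barrier less the trimethylsiloxy member's, the gap is +7.6 kcal/mol before the change and after, the same to the tenth.

Among 79 counted pairs that 54 reactions of the class form, by size, the median move is 0.5 kcal/mol for a barrier and 0.4 kcal/mol for a gap, and eight gaps of ten move by 0.7 kcal/mol or less; the order that is called in the gas phase, in 64 pairs, stands in the conductor-like model of acetonitrile in 62, is turned round in none and is too close to call in 2; the count takes in this pair too.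

If a further pair of this class is in question, the gap in the conductor-like model of acetonitrile is usually found within 0.7 kcal/mol of the gap in the gas phase; a barrier by itself moves by 0.5 kcal/mol in the median, more than a gap (0.4 kcal/mol) but less than twice as far; none of these numbers says how accurate the continuum model is.

Worked on this pair: a move of 0.0 kcal/mol, within the allowance of 0.7 kcal/mol; the pair's order holds: the trimethylsiloxy member has the lower barrier in the gas phase and in the conductor-like model of acetonitrile.

How often such an estimate holds was counted on some computed cases of the class; for further cases it may hold less often.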